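One group separates the two reactions. The partner of the azide `COC(=O)N=[N+]=[N-]` is `C=CC=O` in the formyl member and `C=CC1CCC1` in the cyclobutyl member, and the azide itself is common to both. With its reacting atoms labelled, the formyl member runs `COC(=O)[N:4]=[N+:3]=[N-:5].O=C[CH:2]=[CH2:6]>>COC(=O)[N:4]1[N:3]=[N:5][C@@H:2](C=O)[CH2:6]1`, and the cyclobutyl member runs `COC(=O)[N:4]=[N+:3]=[N-:5].C1CC([CH:2]=[CH2:6])C1>>COC(=O)[N:4]1[N:3]=[N:5][C@H:2](C2CCC2)[CH2:6]1`.

Two bonds form, N4-C6 and N5-C2, and a ring of five atoms closes. C6-C2 drops to a single bond, and N4-N3 drops to a single bond as well, which leaves a double bond between N3 and N5 in the ring. The varied group stands on C2, an atom that takes up a new bond. C6, at the other end of the alkene, is a methylene carbon with no group on it. N4 carries the methoxycarbonyl group, and N5 is the terminal nitrogen of the azide.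

Three questions stand open. How high is the barrier in each member? Does the exchange on C2 reach only the atoms of N5-C2, or also N4 and C6 on the other side of the forming ring? And where does each step end?

For the numbers to come, read every energy as electronic energy at ωB97M-V/def2-TZVP on geometries from B3LYP-D3(BJ)/def2-SVP in the gas phase unless the sentence names something else, and every barrier as measured from the separated molecules. As for the barrier itself, from the formyl member to the cyclobutyl member the barrier in electronic energy above the separated molecules at ωB97M-V/def2-TZVP//B3LYP-D3(BJ)/def2-SVP in the gas phase goes up by 1.9 kcal/mol, from 18.6 kcal/mol to 20.5 kcal/mol. A second pair of barriers stands beside these: the barrier in electronic energy above the separated molecules at B3LYP-D3(BJ)/def2-SVP in the gas phase for the formyl member, 11.2 kcal/mol, is lower than that for the cyclobutyl member, 13.2 kcal/mol.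

The transition states come next. In the formyl member the transition state is s-cis: the oxygen of the non-reacting carbonyl group on C2 lies on the same side of its bond to C2 as the double bond C6-C2. The charges are IAO charges and the bond orders are of Wiberg's kind, in the IAO basis, at B3LYP-D3(BJ)/def2-SVP. The transition state is early in both members, and the mean share of their change in bond order that the two forming bonds have made at the transition state of the formyl member, 34%, and that at the transition state of the cyclobutyl member, 34%, are about the same. How evenly do the two new bonds change in each member? The synchronicity at the transition state of the formyl member, 0.86, is smaller than that at the transition state of the cyclobutyl member, 0.95.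

The charges on the reacting atoms come bond by bond, with N5-C2 taken up here and then N4-C6. For the carbon that bears the group, the charge on C2 at the transition state of the cyclobutyl member, -0.13 e, is more positive than that at the transition state of the formyl member, -0.23 e. Its new partner comes next: the charge on N5 at the transition state of the formyl member, -0.10 e, is more positive than that at the transition state of the cyclobutyl member, -0.13 e. N4-C6 then joins the nitrogen bearing the methoxycarbonyl group to the methylene carbon. On the nitrogen side, the charge on N4 at the transition state of the formyl member, -0.19 e, is more positive than that at the transition state of the cyclobutyl member, -0.22 e. On the carbon side, the charge on C6 at the transition state of the formyl member, -0.18 e, is more positive than that at the transition state of the cyclobutyl member, -0.22 e.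

The step ends in the rings `COC(=O)N1C[C@H](C=O)N=N1` and `COC(=O)N1C[C@@H](C2CCC2)N=N1`, and in the calculation the reaction energy in electronic energy between the separate, relaxed molecules of the two sides at ωB97M-V/def2-TZVP//B3LYP-D3(BJ)/def2-SVP in the gas phase for the cyclobutyl member, -33.0 kcal/mol, is lower than that for the formyl member, -27.6 kcal/mol.

And the charge on C6, does it go along with the barrier in this pair?

In this pair the lower barrier in electronic energy above the separated molecules at ωB97M-V/def2-TZVP//B3LYP-D3(BJ)/def2-SVP in the gas phase goes with the less negative charge on C6 at the transition state.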